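The step is drawn as `O=[N+]([O-])c1ccc([C:2]2=[CH:9][C:6](=O)[C@H:1]2Cl)cc1>>O=[N+]([O-])c1ccc(/[C:2]([CH:9]=[C:6]=O)=[CH:1]\Cl)cc1`. The structure on the left contains a four-membered ring, and one ring member is a carbonyl carbon. That carbon is C6, which bears the oxygen atom and is bonded to C9 and C1 in the ring. C1 is a saturated ring carbon carrying a chlorine atom and a hydrogen atom, and it is a stereocentre as drawn. C2, the other ring neighbour of C1, carries the nitrophenyl group, a benzene ring with a nitro group opposite the point of attachment. C9 holds one hydrogen atom and is joined to C2 by the ring double bond. Chlorine and the aryl group therefore stand on neighbouring ring atoms.

The structure on the right has no four-membered ring. There C6 stands between C9 and the oxygen atom as the central carbon of a ketene group, C2 still holds the aryl group, and C1, with its chlorine atom and its hydrogen atom, lies at the end of a new double bond to C2. Comparing the two sides gives four changes. C6-C1 breaks. C6-C9 rises to a double bond. C2-C1 rises to a double bond. C9-C2 drops to a single bond. The step drawn here, read from left to right, is an electrocyclic ring opening of a cyclobutenone to a vinylketene.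

Several questions are open. In how many stages do these bonds change? Where along the path does the transition state lie? How high is the barrier, and how do the two ends of the path compare in energy? Two conventions are needed to answer them. Barriers are counted from the minimum at the reactant end of the path; unless something else is named they are given in electronic energy, in the gas phase, at B3LYP-D3(BJ)/def2-SVP. By bond order is meant the Wiberg bond order in the IAO basis, by charge the IAO charge.

Of the four bonds, C6-C1 is the one that breaks, and its length and bond order serve as the gauge along the path. In the calculation, at 2% of the stretch of the path in which the bonds change the electronic energy at B3LYP-D3(BJ)/def2-SVP in the gas phase is 7.9 kcal/mol above the minimum at the reactant end of the path, with C6-C1 at 1.63 Å (bond order 0.85). The next thing to look at is how the changes are spread along the path. Along the path the bonds change in one stage. The gauge bond supplies a marker on the same stretch: C6-C1 reaches half of its change at 58% of the stretch of the path in which the bonds change. Now to the saddle point. The transition state comes at 62% of that stretch, and judged by how far the bond changes have come, the transition state is central. The climb comes out as a 23.0 kcal/mol barrier in electronic energy above the minimum at the reactant end of the path at B3LYP-D3(BJ)/def2-SVP in the gas phase, beside a 25.9 kcal/mol barrier in electronic energy above the minimum at the reactant end of the path at ωB97M-V/def2-TZVP//B3LYP-D3(BJ)/def2-SVP in the gas phase.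

Past the saddle point, the gauge is again the distance between C6 and C1. At 76% of the stretch of the path in which the bonds change the electronic energy at B3LYP-D3(BJ)/def2-SVP in the gas phase is 20.3 kcal/mol above the minimum at the reactant end of the path, with C6-C1 at 2.25 Å (bond order 0.22). At 76% of that stretch the path is not yet at its end: the energy there lies 19.0 kcal/mol above the minimum at the product end of the path. The calculation gives a reaction energy of 1.3 kcal/mol in electronic energy between the minima at the two ends of the path at B3LYP-D3(BJ)/def2-SVP in the gas phase.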